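The forecaster could see the structures and the bonds that change, and it could see no number from the calculation. The step as drawn is `Brc1ccc[n:2]c1.Clc1ccc([C:1](=[O:9])[O:5][OH:4])cc1>>Brc1ccc[n+:2]([O-:4])c1.Clc1ccc([C:1]([OH:9])=[O:5])cc1`. The step drawn here, read from left to right, is an oxidation of a pyridine at nitrogen to its N-oxide by a peracid. Partner A is `Brc1ccc[n:2]c1`, which bears N2, and partner B is `[O:9]=[C:1]([O:5][OH:4])c1ccc(Cl)cc1`, which bears C1, H4, O4, O5 and O9. Partner A carries a bromine on its ring. In partner B the chain runs C1, O5, O4, H4, with O9 double-bonded to C1. Reading the two sides of the drawing, N2-O4 and H4-O9 form, while O4-H4 and O4-O5 break. O5-C1 rises to a double bond and C1-O9 drops to a single bond.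

The forecaster pictured the lone pair of N2 pushing into the weak O4-O5 bond while H4 slid across to O9. It reasoned that this proton relay would keep charge separation small. The forecaster argued that a pyridine should be a weaker nucleophile than an amine and that the barrier should stand above an amine's. The forecaster thought the bromine should lower the nucleophilicity of N2 and raise the barrier, while the chlorine should ease cleavage of O4-O5. At the saddle point, N2-O4 would be only partly made and O4-O5 would be strongly stretched. H4 should still sit on O4 with O4-H4 close to its normal length, and the shift to O9 should come later on the path. The forecaster judged the transition state central, with the stretched O4-O5 weighed against the barely started proton shift.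

Now the calculation, and the height of the climb comes up for settling. Unless something else is named, an energy here is an electronic energy at ωB97M-V/def2-TZVP on geometries from B3LYP-D3(BJ)/def2-SVP in the gas phase, and a barrier is counted from the separated molecules. Keeping the structures of the saddle point and of the minima on both sides as B3LYP-D3(BJ)/def2-SVP gave them, the barrier in electronic energy above the separated molecules in the gas phase is 12.1 kcal/mol at B3LYP-D3(BJ)/def2-SVP, 24.7 kcal/mol at M06-2X/6-31G(d), 17.4 kcal/mol at PBE0-D3(BJ)/def2-TZVP, 21.9 kcal/mol at ωB97X-D/def2-TZVP and 22.1 kcal/mol at ωB97M-V/def2-TZVP. The blind forecast of 19.0 kcal/mol for the barrier in electronic energy above the separated molecules at ωB97M-V/def2-TZVP//B3LYP-D3(BJ)/def2-SVP in the gas phase was 3.1 kcal/mol too low.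

The cost at the saddle point can be split between the two partners. The 1.2 kcal/mol of electronic energy to distort partner A, the 32.1 kcal/mol of electronic energy to distort partner B and the electronic interaction energy of -21.2 kcal/mol between them add up to the barrier of 12.1 kcal/mol in electronic energy above the separated molecules at B3LYP-D3(BJ)/def2-SVP in the gas phase. On the orbitals of the separate partners, the gap from the HOMO of partner B to the LUMO of partner A at B3LYP-D3(BJ)/def2-SVP, 6.1 eV, is larger than the gap from the HOMO of partner A to the LUMO of partner B at B3LYP-D3(BJ)/def2-SVP, 5.0 eV. The whole step carries a reaction energy of -21.4 kcal/mol in electronic energy between the separate, relaxed molecules of the two sides at ωB97M-V/def2-TZVP//B3LYP-D3(BJ)/def2-SVP in the gas phase.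

Turning to the atoms themselves, the path has a single stage, and its saddle point has a single imaginary frequency of 406i cm-1. The optimised structure places N2-O4 at 1.81 Å at the transition state. The forecast of 1.95 Å for N2-O4 was 0.14 Å too long, which counts as a hit. The link between O4 and its proton comes next, with O4-H4 at 1.01 Å. The forecast of 1.02 Å for O4-H4 was 0.01 Å too long, which counts as a hit. The same structure carries H4-O9 at 1.59 Å and O4-O5 at 1.88 Å. For comparison, partner B has O4-O5 at 1.42 Å at the reactant end of the path.

That leaves the look of the saddle point as a whole, and how far each bond has come. The charges are IAO charges and the bond orders are of Wiberg's kind, in the IAO basis, at B3LYP-D3(BJ)/def2-SVP. O4-O5 stands at 54% of its change in bond order at the transition state, and N2-O4 stands at 37% of its change in bond order. H4-O9 stands at 24% of its change in bond order, and O4-H4 stands at 2% of its change in bond order. On average the four forming and breaking bonds stand at 29% of their change in bond order. The blind forecast that the transition state would be central does not hold: this is an early transition state.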